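Here is the problem as it is set. Take the reaction `[CH:9]#[CH:4].[H]/N=C/[N:3](N)[OH:2]>>[H]/N=C/[N+:3](N)([CH:4]=[CH2:9])[O-:2]`, in which `C#C` adds to `[H]/N=C/N(N)O` and gives the single product `[H]/N=C/[N+](N)([O-])C=C`. How high is the barrier, and what is the reaction energy? The saddle point and the energies are the RGD1 data set's: electronic energies at B3LYP-D3/TZVP in the gas phase, each side as the set optimised it, each molecule on its own. The set assigned the saddle point to this reaction with a trained classifier and reports no path followed from it at a DFT level. Bond orders (Wiberg, IAO basis) and IAO charges are ours, at B3LYP-D3(BJ)/def2-SVP on the set's geometries.

We read the structures. In the reactant N3 carries the hydroxyl oxygen O2, an amino group and the imine carbon, and H2 sits on O2. In the product N3 has a fourth bond, to a vinyl group, and O2 bears a formal negative charge. So N3-C4 forms, H2-C9 forms, O2-H2 breaks, and C4-C9 drops to a double bond. The reacting atoms N3, C4, C9, H2 and O2 make a ring of five at the transition state.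

What would one guess from the drawings alone? The forecaster reasoned that an alkyne without substituents gives N3 no electronic help. It thought the lone pair on N3 was dampened by the neighbouring imine carbon, the amino group and the hydroxyl group. The forecaster argued that moving a proton from oxygen to carbon should be costly, since negative charge building up on C9 would be poorly stabilised. It expected a charge-separated product to give a late transition state and a high barrier. The forecaster pictured the proton stretched clear of oxygen and not quite bonded to carbon.

Now we ask how high the climb is. For this case the calculation gives a barrier above the separate reactants that comes to 17.2 kcal/mol. The blind forecast of 38.0 kcal/mol for the barrier came out 20.8 kcal/mol too high. Next comes a reaction energy that comes to -17.6 kcal/mol. The way back has a 34.8 kcal/mol reverse barrier above the product.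

Where does the proton sit in the ring? The optimised saddle point has 2.01 Å for N3-C4 and 1.39 Å for H2-C9 and 1.22 Å for O2-H2 at the transition state. On the carbon side of the proton: the forecast of 1.40 Å for H2-C9 came out 0.01 Å too long, which counts as a hit. And for its oxygen side, the forecast of 1.20 Å for O2-H2 came out 0.02 Å too short, which counts as a hit. How far has each bond changed? On average the three forming and breaking bonds stand at 45% of their change in bond order, and the saddle point is central. By this measure it lies earlier than the late transition state the forecaster expected.

Answer: a barrier of 17.2 kcal/mol above the separate reactants at B3LYP-D3/TZVP; a reaction energy of -17.6 kcal/mol at B3LYP-D3/TZVP.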